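`COC[C:6](COC)=[CH:3][CH2:5][N:8]=[N+:9]=[N-:7]>>COC[C:6](COC)([CH:3]=[CH2:5])[N:7]=[N+:9]=[N-:8]`

`N#C[C:6](C#N)=[CH:3][CH2:5][N:8]=[N+:9]=[N-:7]>>N#C[C:6](C#N)([CH:3]=[CH2:5])[N:7]=[N+:9]=[N-:8]`

The two reactions drawn here belong to one class: read from left to right, each is a [3,3]-sigmatropic shift of an allylic azide (Winstein rearrangement).

What stays the same in the methoxymethyl member and the cyano member is the reacting skeleton. Each reactant is an allylic azide: the three azide nitrogens run in a chain from N8 through N9 to N7, N8 is bonded to the methylene carbon C5, C5 is bonded to the alkene carbon C3, and C3 is joined by a double bond to C6. In the same step of each reaction, the bond N7-C6 forms and the bond N8-C5 breaks. The azide thus changes its point of attachment from one terminal nitrogen to the other, and from one end of the allyl unit to the other. C3-C6 drops to a single bond, and C5-C3 rises to a double bond. The two members differ in one kind of group, and it stands on C6: the methoxymethyl member carries two methoxymethyl groups there, the cyano member two cyano groups. Both groups of each pair sit directly on an atom that gains a bond. Each product is again an allylic azide, with C6 bearing the azide, the two groups and a terminal alkene made up of C3 and C5.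

Both levels use one set of geometries, optimised at B3LYP-D3(BJ)/def2-SVP; the kind of energy and the medium stay the same throughout: electronic energy, in the gas phase; the zero of both barriers is the reactant at its lowest located minimum; two barriers that lie 1.0 kcal/mol or less apart count as too close to call. At B3LYP-D3(BJ)/def2-SVP, the methoxymethyl member has a barrier of 24.3 kcal/mol and the cyano member one of 32.3 kcal/mol: the methoxymethyl member has the lower barrier, by 8.0 kcal/mol. At B3LYP-D3(BJ)/def2-TZVP the barrier is 21.8 kcal/mol for the methoxymethyl member and 30.7 kcal/mol for the cyano member, a gap of 8.9 kcal/mol with the methoxymethyl member as the lower. Going from B3LYP-D3(BJ)/def2-SVP to B3LYP-D3(BJ)/def2-TZVP, the barrier of the methoxymethyl member moves by -2.5 kcal/mol, that of the cyano member by -1.6 kcal/mol; taken as the cyano member's barrier less the methoxymethyl member's, the gap is +8.0 kcal/mol at B3LYP-D3(BJ)/def2-SVP and +8.9 kcal/mol at B3LYP-D3(BJ)/def2-TZVP, a move of 0.9 kcal/mol. With 106 pairs of 82 reactions of this class counted, 2.3 kcal/mol is the median size of a barrier's move and 0.4 kcal/mol that of a gap's; eight of ten gaps move by 0.9 kcal/mol or less; counted over the 92 pairs whose gap is called at B3LYP-D3(BJ)/def2-SVP: the same order at B3LYP-D3(BJ)/def2-TZVP in 86, the other order in none, too close to call in 6; the count takes in this pair too. When a further pair of the class is taken up, what the gap is at B3LYP-D3(BJ)/def2-SVP serves as the estimate at B3LYP-D3(BJ)/def2-TZVP, and eight of ten stay within 0.9 kcal/mol of that; the barriers themselves move at least twice as far: 2.3 kcal/mol in the median against 0.4 kcal/mol; how true either level is lies outside these numbers. The gap of this pair moves by 0.9 kcal/mol, which lies within the 0.9 kcal/mol that covers eight cases of ten; and the order stands: the lower barrier is the methoxymethyl member's at B3LYP-D3(BJ)/def2-SVP and at B3LYP-D3(BJ)/def2-TZVP.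

How often such an estimate holds was counted on some computed cases of the class; for further cases it may hold less often.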